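Notes to self, one pair of reactions.

The 3-(trifluoromethyl)phenyl member: `C[C:7]([O:9][C@@H:3](c1cccc(C(F)(F)F)c1)[CH:8]=[CH2:5])=[CH2:6]>>C[C:7](=[O:9])[CH2:6][CH2:5]/[CH:8]=[CH:3]\c1cccc(C(F)(F)F)c1`

The 2-furyl member: `C[C:7]([O:9][C@@H:3](c1ccco1)[CH:8]=[CH2:5])=[CH2:6]>>C[C:7](=[O:9])[CH2:6][CH2:5]/[CH:8]=[CH:3]\c1ccco1`

As drawn, from left to right, either reaction is a Claisen-type [3,3]-sigmatropic rearrangement of an allyl vinyl or allyl aryl ether, sulfide or amine.

The same chain of six atoms runs through both reactions. C6, a terminal methylene, is double-bonded to C7; C7 also carries a methyl group and is bonded to O9; O9 is bonded to C3; C3 is bonded to C8; and C8 is double-bonded to the terminal methylene C5. Each reactant is therefore an ether whose oxygen joins the alkene carbon C7 to the allylic carbon C3. The bond changes are shared as well: C6-C5 forms between the two methylene ends, and O9-C3 breaks. Along the chain, C7-O9 rises to a double bond, C3-C8 rises to a double bond, C6-C7 drops to a single bond and C8-C5 drops to a single bond.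

The one group that changes sits directly on C3, an atom of the six whose bond to oxygen breaks. In the 3-(trifluoromethyl)phenyl member, C3 carries a benzene ring with the trifluoromethyl group meta to the point of attachment. In the 2-furyl member, C3 carries a five-membered furan ring, attached through the carbon next to the ring oxygen.

Each product is a methyl ketone: C7 bears the methyl group and the carbonyl oxygen O9, C6 and C5 are two adjacent methylene groups, and C8 is double-bonded to C3. C5 and the ring group stand cis across that double bond.

Electronic energy and the gas phase apply to every barrier here; a barrier means, for both members, the height above the reactant at its lowest located minimum; a gap is called only where it is larger than 1.0 kcal/mol; no structure is optimised anew for either level: the geometries are those of B3LYP-D3(BJ)/def2-SVP.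

The barriers at B3LYP-D3(BJ)/def2-SVP are 25.3 kcal/mol for the 3-(trifluoromethyl)phenyl member and 21.8 kcal/mol for the 2-furyl member; the 2-furyl member's is the lower by 3.5 kcal/mol.

At ωB97M-V/def2-TZVP the barrier is 32.1 kcal/mol for the 3-(trifluoromethyl)phenyl member and 30.6 kcal/mol for the 2-furyl member: the two lie 1.5 kcal/mol apart, and the 2-furyl member has the lower barrier.

Between B3LYP-D3(BJ)/def2-SVP and ωB97M-V/def2-TZVP the two barriers move by +6.8 kcal/mol (the 3-(trifluoromethyl)phenyl member) and +8.8 kcal/mol (the 2-furyl member); with its sign, as the 2-furyl member's barrier less the 3-(trifluoromethyl)phenyl member's, the gap reads -3.5 kcal/mol and then -1.5 kcal/mol: a move of 2.0 kcal/mol.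

Among 1,459 counted pairs that 1,490 reactions of the class form, the sizes of the moves have these medians: 6.2 kcal/mol for a barrier, 0.5 kcal/mol for a gap; for eight of ten gaps the move is 1.1 kcal/mol or less; among the 841 pairs with a called gap at B3LYP-D3(BJ)/def2-SVP the order is the same at ωB97M-V/def2-TZVP for 701, the other way round for 2 and too close to call for 138; the count takes in this pair too.

Should a further pair of this class come up, what the gap is at B3LYP-D3(BJ)/def2-SVP serves as the estimate at ωB97M-V/def2-TZVP, and eight of ten stay within 1.1 kcal/mol of that; against a gap's 0.5 kcal/mol, a barrier's own median move is 6.2 kcal/mol: twice as much or more; none of these numbers says how accurate either level is.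

Here the gap moves by 2.0 kcal/mol, which is beyond the allowance of 1.1 kcal/mol; the pair's order holds: the 2-furyl member has the lower barrier at B3LYP-D3(BJ)/def2-SVP and at ωB97M-V/def2-TZVP.

How often such an estimate holds was counted on some computed cases of the class; for further cases it may hold less often.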